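Bonds to make and break, by atom label, all stand in this line: `COC(=O)C[c:2]1[n:8][n:4](C)[c:1](=O)[o:5]1>>COC(=O)C[C:2]#[N+:8][N-:4]C.O=[C:1]=[O:5]`. The step drawn here, read from left to right, is a loss of carbon dioxide from a 1,3,4-oxadiazol-2(3H)-one to a nitrile imine.

Two bonds break, C2-O5 and N4-C1, and both are ring bonds. Nothing on the left is joined by a bond between atoms that were apart; the other changes drawn here are changes of bond order.

Now the starting molecule, `COC(=O)C[c:2]1[n:8][n:4](C)[c:1](=O)[o:5]1`. It has a five-membered ring, and going round it gives C2, N8, N4, C1, O5 and back to C2. C2 sits between N8 and O5 and carries the side chain, a methylene group attached to a methyl ester. N8 has no substituent, just its two ring neighbours, and is drawn with a double bond to C2. N4 bears a methyl group and is bonded to N8 and C1. C1 is the ring carbonyl carbon: it holds an oxygen outside the ring by a double bond, and its other two bonds go to N4 and O5. O5 is the one ring oxygen, bridging C1 and C2.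

The right side has no ring, and the atoms are split over two molecules. One is carbon dioxide, `O=[C:1]=[O:5]`, where C1-O5 is a double bond and C1 bears two oxygens and nothing else. The other is the open chain `COC(=O)C[C:2]#[N+:8][N-:4]C`, where C2-N8 is a triple bond, N8 carries a formal plus charge, and N4 carries a formal minus charge beside its methyl group.

On geometries from B3LYP-D3(BJ)/def2-SVP throughout: electronic energies in the gas phase, with barriers from the reactant at its lowest located minimum. This step's barrier reads 56.3 kcal/mol at B3LYP-D3(BJ)/def2-SVP and 53.3 kcal/mol at B3LYP-D3(BJ)/def2-TZVP, a move by -3.0 kcal/mol. Over 82 steps of the class, computed alike, that change has a median of -2.7 kcal/mol; its middle eight tenths run from -3.3 kcal/mol to -2.5 kcal/mol: this step lies inside that span. A next step of this class computed alike: its barrier at B3LYP-D3(BJ)/def2-SVP plus the class's median, give or take 0.6 kcal/mol, is what to expect at B3LYP-D3(BJ)/def2-TZVP: it held in eight of ten or more of these steps. On this step itself 56.3 kcal/mol with the median added gives 53.6 kcal/mol, 0.3 kcal/mol from the 53.3 kcal/mol at B3LYP-D3(BJ)/def2-TZVP: within that allowance; without the median added the miss is 3.0 kcal/mol; this step is itself among the 82 steps counted. With the geometries unchanged, a better level, ωB97M-V/def2-TZVP, gives this step a barrier of 62.1 kcal/mol.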